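How far along its path does the saddle point of this step lie, and where does that place it among the steps of its own class?

Let us begin at the reactant end of the path, where no bond has started to change, and take the whole step as drawn: `COB(OC)[C@@H:3]1[O:6][O:1][O:8][C@H:7]1C>>C[CH:7]=[O:8].COB(OC)/[CH:3]=[O+:6]\[O-:1]`.

As drawn, from left to right, this step is a cycloreversion of a primary ozonide to a carbonyl oxide and a carbonyl compound.

Look at the left-hand side again, `COB(OC)[C@@H:3]1[O:6][O:1][O:8][C@H:7]1C`. Read along its labels and you walk round a ring of five atoms: C3, then O6, O1 and O8, then C7, and from C7 back to C3. The ring therefore holds two carbons joined to each other and three oxygens in an unbroken row between them. Each ring carbon carries one hydrogen. C3 also carries a boron atom, and that boron bears two methoxy groups. C7 also carries a methyl group. The three oxygens bear nothing beyond their ring neighbours.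

Now go to the right-hand side, where two molecules stand. One is `C[CH:7]=[O:8]`, acetaldehyde: C7 with its methyl group and its hydrogen, doubly bonded to O8. The other is the carbonyl oxide `COB(OC)/[CH:3]=[O+:6]\[O-:1]`. Here C3 holds its hydrogen and the boron with both methoxy groups, and it is doubly bonded to O6. O6 bears a formal positive charge and is bound to O1, which bears a formal negative charge.

Compare the two sides bond by bond, taking your time. Two ring bonds break: C3-C7, between the two carbons, and O1-O8, within the row of oxygens. No bond forms between atoms that were apart in the reactant. C3-O6 rises to a double bond, and O8-C7 rises to a double bond. All four changes belong to the same step. The ring thus opens into two molecules: C7 and O8 make up the carbonyl compound with the methyl group, and C3, O6 and O1 make up a chain of three atoms with the boron group on its carbon.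

The calculation follows a path from the saddle point down to both ends, the ring on one side and the pair of molecules on the other. So where between those ends does the saddle point stand?

How far a bond has come means the share that it has made of its change in Wiberg bond order between the path's two ends; energies are electronic, at B3LYP-D3(BJ)/def2-SVP, in the gas phase, counted from the minimum at the reactant end of the path. This step's barrier is 14.1 kcal/mol and its reaction energy -11.7 kcal/mol. The saddle point has C3-C7 at 1.86 Å (bond order 0.55) and O1-O8 at 2.06 Å (bond order 0.37). On the mean the two breaking bonds have come 53% of their way at the saddle point; the 32 steps of its class computed alike show a median of 54%, eight of ten between 53% and 58%: this step lies at the lower edge of that span. Cut in two at their median reaction energy, -10.1 kcal/mol, these steps part so: the more downhill half has its saddle points at a median of 54%, the other half at 56%: in this class the bonds have come less far at the saddle points of the more downhill steps; this step is of the more downhill half. Three classes, computed alike and ordered by their median reaction energies, each with that median and, behind it, the median of how far the bonds have come at its saddle points: a 1,3-dipolar cycloaddition of a nitrone to an alkyne, 223 steps: -43.3 kcal/mol, 31%; this step's class, 32 steps: -10.1 kcal/mol, 54%; an ester pyrolysis (syn elimination of an acid from a carboxylic or carbonic ester), 54 steps: +9.6 kcal/mol, 53%. In 0 of every 100 steps of this step's class the bond that stands in C3-C7's place is further along at the saddle point than the one in O1-O8's, in 91 the other way round; in 9 the two are level or no call can be made; in this step O1-O8 is the further along.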